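What sits on the reacting atoms? The reaction as drawn is `CC(=O)[C:5]#[N+:9][O-:6].C[C:1](C)=[CH:8]C(=O)C(F)(F)F>>CC(=O)[C:5]1=[N:9][O:6][C:1](C)(C)[C@@H:8]1C(=O)C(F)(F)F`. In `CC(=O)[C:5]#[N+:9][O-:6]` an acetyl group stands on C5, and C5 is joined to N9, which carries O6. In `C[C:1](C)=[CH:8]C(=O)C(F)(F)F` two methyl groups stand on C1, while C8 carries one hydrogen and a trifluoroacetyl group.

The step drawn here, read from left to right, is a 1,3-dipolar cycloaddition of a nitrile oxide to an alkene.

What must change? C5-C8 forms and O6-C1 forms. C8-C1 drops to a single bond, and C5-N9 drops from a triple to a double bond. The product carries a ring of five atoms: C5, N9, O6, C1 and C8.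

What can be said before any calculation? The forecaster reasoned that the acetyl group would leave the dipole electron-poor. It thought the trifluoroacetyl group would do the same to the alkene. Such a mismatched pair should not have a particularly low barrier. The two methyl groups on C1 were also expected to raise it. The forecaster expected the step to run downhill in electronic energy, since two pi bonds would be traded for two sigma bonds. It judged that the groups around the new ring should erode that somewhat.

How high, then, is the barrier? A number needs a convention: the level is ωB97M-V/def2-TZVP//B3LYP-D3(BJ)/def2-SVP in the gas phase, the energies are given in electronic energy and a barrier is counted from the separated molecules, unless something else is named. The saddle point stands at a barrier of 10.1 kcal/mol above the separated molecules, in electronic energy at ωB97M-V/def2-TZVP//B3LYP-D3(BJ)/def2-SVP in the gas phase. The blind forecast of 13.0 kcal/mol for the barrier in electronic energy above the separated molecules at ωB97M-V/def2-TZVP//B3LYP-D3(BJ)/def2-SVP in the gas phase was 2.9 kcal/mol too high.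

Is that the only number to quote? Zero-point energy is the next thing to ask about, and the calculation has a barrier of 10.7 kcal/mol above the separated molecules, in electronic energy with zero-point energy at ωB97M-V/def2-TZVP//B3LYP-D3(BJ)/def2-SVP in the gas phase. The enthalpy of activation is the heat content of the saddle point minus that of the separated molecules, with zero-point and thermal vibrational energy included. For this step the calculation reports a barrier of 10.4 kcal/mol above the separated molecules, in enthalpy at ωB97M-V/def2-TZVP//B3LYP-D3(BJ)/def2-SVP in the gas phase.

What of free energy? The harmonic treatment brings a barrier of 24.6 kcal/mol above the separated molecules, in free energy (harmonic, 1 atm) at ωB97M-V/def2-TZVP//B3LYP-D3(BJ)/def2-SVP in the gas phase. The treatment of the low modes has to be checked next, and it brings a barrier of 24.9 kcal/mol above the separated molecules, in free energy (low modes after Grimme, 1 atm) at ωB97M-V/def2-TZVP//B3LYP-D3(BJ)/def2-SVP in the gas phase. The standard state remains to be examined. The harmonic value becomes a barrier of 22.7 kcal/mol above the separated molecules, in free energy (harmonic, 1 M) at ωB97M-V/def2-TZVP//B3LYP-D3(BJ)/def2-SVP in the gas phase. With the low modes treated as before, the figure is a barrier of 23.0 kcal/mol above the separated molecules, in free energy (low modes after Grimme, 1 M) at ωB97M-V/def2-TZVP//B3LYP-D3(BJ)/def2-SVP in the gas phase.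

Does the method matter? Keeping the structures of the saddle point and of the minima on both sides as B3LYP-D3(BJ)/def2-SVP gave them, the barrier in electronic energy above the separated molecules in the gas phase is 5.3 kcal/mol at B3LYP-D3(BJ)/def2-SVP, 9.4 kcal/mol at B3LYP-D3(BJ)/def2-TZVP, 6.1 kcal/mol at PBE0-D3(BJ)/def2-SVP and 10.1 kcal/mol at ωB97M-V/def2-TZVP. What does the basis set alone do? With B3LYP-D3(BJ)/def2-SVP as the reference, B3LYP-D3(BJ)/def2-TZVP//B3LYP-D3(BJ)/def2-SVP gives a barrier, counted from the separated molecules, that is 4.1 kcal/mol higher, in electronic energy in the gas phase. And a change of functional? With B3LYP-D3(BJ)/def2-SVP as the reference, PBE0-D3(BJ)/def2-SVP//B3LYP-D3(BJ)/def2-SVP moves the barrier, counted from the separated molecules, by no more than 0.8 kcal/mol, in electronic energy in the gas phase: the two values count as about the same.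

What does a surrounding continuum do? The barrier, counted from the separated molecules, rises by 1.4 kcal/mol on the way from the gas phase into a conductor-like polarizable continuum model of acetonitrile, at B3LYP-D3(BJ)/def2-SVP, in electronic energy, and the barrier, counted from the separated molecules, rises by 1.7 kcal/mol on the way from the gas phase into the SMD (solvation model based on density) continuum model of acetonitrile, at B3LYP-D3(BJ)/def2-SVP, in electronic energy. A second medium remains to be tested. The barrier, counted from the separated molecules, moves by 0.8 kcal/mol on the way from the gas phase into a conductor-like polarizable continuum model of toluene, at B3LYP-D3(BJ)/def2-SVP, in electronic energy: the two values count as about the same, and the barrier, counted from the separated molecules, rises by 2.0 kcal/mol on the way from the gas phase into the SMD (solvation model based on density) continuum model of toluene, at B3LYP-D3(BJ)/def2-SVP, in electronic energy.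

Where does the step lead? The path ends with a reaction energy that comes to -44.2 kcal/mol between the minima at the two ends of the path, in electronic energy at ωB97M-V/def2-TZVP//B3LYP-D3(BJ)/def2-SVP in the gas phase. The same minima show a reaction energy that comes to -33.3 kcal/mol between the minima at the two ends of the path, in electronic energy at B3LYP-D3(BJ)/def2-SVP in the gas phase. The separated species show a reaction energy that comes to -51.6 kcal/mol between the separate, relaxed molecules of the two sides, in electronic energy at ωB97M-V/def2-TZVP//B3LYP-D3(BJ)/def2-SVP in the gas phase. The blind forecast of -48.0 kcal/mol for the reaction energy in electronic energy between the separate, relaxed molecules of the two sides at ωB97M-V/def2-TZVP//B3LYP-D3(BJ)/def2-SVP in the gas phase was 3.6 kcal/mol too high.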